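A forecaster working from the structures alone could see the drawn reactant and product, the bonds that change, and the level and medium of the calculation; it could see no energy, no length and no bond order from that calculation. The step as drawn is `COc1cccc([C:6](=O)[O:5]/[C:2](C)=[N:4]/C)c1>>COc1cccc([C:6](=O)[N:4](C)[C:2](C)=[O:5])c1`. The step drawn here, read from left to right, is a Mumm rearrangement.

On the left, C2 carries a methyl group, a double bond to N4 and a single bond to O5. N4 carries a methyl group of its own. O5 is joined to C6, the carbonyl carbon of an aroyl group whose benzene ring bears a methoxy group in the meta position. On the right, N4 is bonded to C6, to C2 and to its methyl group, and C2 is a carbonyl carbon with O5 as its oxygen. The bond N4-C6 forms and O5-C6 breaks. In the same step C2-O5 rises to a double bond and C2-N4 drops to a single bond. Both N4 and O5 are attached to C2, so the acyl group moves between two neighbours of one carbon. The methyl groups and the benzene ring keep their bonds on both sides.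

The forecaster reasoned that N4 would attack C6 within the one molecule. The forecaster pictured the acyl transfer as passing through a ring closed around C2. The forecaster reasoned that the methyl group on N4 would keep that nitrogen reasonably nucleophilic. The forecaster thought that the methoxyphenyl group on C6 could take up some positive charge and soften the cost of a tetrahedral-like arrangement at C6. The forecaster argued that N4 would have to approach C6 at an acute angle to the departing O5. C2 would also have to accommodate partial double-bond character to N4 and O5 at once. The forecaster concluded that the barrier should stand above that of a simple acyl transfer between separated partners. The forecaster expected a central transition state. Both partial bonds to C6 should be long and comparable in that ring, with the breaking bond O5-C6 shorter than the forming bond N4-C6.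

Turning to the energies, what follows is free energy (harmonic, 1 atm) at PBE0-D3(BJ)/def2-TZVP on geometries from B3LYP-D3(BJ)/def2-SVP in the gas phase wherever nothing else is named, with each barrier counted from the minimum at the reactant end of the path. The effect of a surrounding medium comes first. Going from the gas phase to the SMD (solvation model based on density) continuum model of acetonitrile at B3LYP-D3(BJ)/def2-SVP, in electronic energy, lowers the barrier, counted from the reactant at its lowest located minimum, by 2.2 kcal/mol. Going from the gas phase to the SMD (solvation model based on density) continuum model of toluene at B3LYP-D3(BJ)/def2-SVP, in electronic energy, lowers the barrier, counted from the reactant at its lowest located minimum, by 1.8 kcal/mol. For the height of the barrier itself, on the geometries optimised at B3LYP-D3(BJ)/def2-SVP, the saddle point's and those of the minima on both sides, the barrier in free energy (harmonic, 1 atm) above the minimum at the reactant end of the path in the gas phase comes to 17.3 kcal/mol at B3LYP-D3(BJ)/def2-SVP, 21.8 kcal/mol at M06-2X/6-31G(d), 21.4 kcal/mol at M06-2X/def2-TZVP, 18.7 kcal/mol at ωB97X-D/def2-SVP and 16.3 kcal/mol at PBE0-D3(BJ)/def2-TZVP. The blind forecast of 27.0 kcal/mol for the barrier in free energy (harmonic, 1 atm) above the minimum at the reactant end of the path at PBE0-D3(BJ)/def2-TZVP//B3LYP-D3(BJ)/def2-SVP in the gas phase lies 10.7 kcal/mol over the calculated value. Across the whole step the calculation has a -14.1 kcal/mol reaction energy in free energy (harmonic, 1 atm) between the minima at the two ends of the path at PBE0-D3(BJ)/def2-TZVP//B3LYP-D3(BJ)/def2-SVP in the gas phase.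

What motion does the saddle point describe? It carries a single imaginary frequency of 372i cm-1. N4-C6 makes up 44% of the stretching of the two forming and breaking bonds in the imaginary mode, and O5-C6 makes up 56% of the stretching of the two forming and breaking bonds in the imaginary mode.

Next come the lengths of the two changing bonds, starting with the new one. The optimised structures have N4-C6 measuring 1.42 Å at the product end of the path and N4-C6 measuring 1.88 Å at the transition state. The forecast of 1.90 Å for N4-C6 is 0.02 Å longer than the calculated value and counts as a hit. On the oxygen side, the geometry shows O5-C6 measuring 1.40 Å at the reactant end of the path and O5-C6 measuring 1.78 Å at the transition state. The forecast of 1.65 Å for O5-C6 is 0.13 Å shorter than the calculated value and counts as a hit.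

Bond orders are Wiberg bond orders in the IAO basis and charges are IAO charges, at B3LYP-D3(BJ)/def2-SVP. The saddle point has N4-C6 with a bond order of 0.43 at the transition state and O5-C6 with a bond order of 0.48. Around the central carbon stand C2-O5 with a bond order of 1.28 and C2-N4 with a bond order of 1.57. At the nitrogen the calculation sets -0.32 e on N4 at the reactant end of the path beside -0.26 e on N4 at the transition state. The oxygen has -0.36 e on O5 at the reactant end of the path and then -0.45 e on O5 at the transition state. The acyl carbon has 0.53 e on C6 at the reactant end of the path and then 0.49 e on C6 at the transition state.

How far have the two changing bonds come on the way from reactant to product? N4-C6 has covered 41% of the way to its product bond order, and O5-C6 has covered 48% of the way to its product bond order. The two forming and breaking bonds have made 44% of their change in bond order on average, alongside a synchronicity of 0.91 at the transition state. The blind forecast that the transition state would be central holds: the transition state is central.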